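In `C[C:1]1=[CH:11][CH2:7][CH:8]=[C:3](Oc2ccccc2)[CH2:6]1>>C[c:1]1[cH:11][cH:7][cH:8][c:3](Oc2ccccc2)[cH:6]1.[H][H]`, H7-H6 forms, H7-C7 breaks and C6-H6 breaks. As drawn, from left to right, this step is a loss of dihydrogen from a cyclohexa-1,4-diene to an arene. The starting molecule, `C[C:1]1=[CH:11][CH2:7][CH:8]=[C:3](Oc2ccccc2)[CH2:6]1`, is a six-membered carbon ring with two drawn double bonds, C11-C1 and C3-C8. Its two saturated ring carbons are C7 and C6, and each carries two hydrogens: H7 and an unlabelled one on C7, H6 and an unlabelled one on C6. C7 and C6 are separated by C11 and C1 on one side of the ring and by C8 and C3 on the other. C7 has C11 and C8 as neighbours, each bearing one hydrogen. C6 has C1 and C3 as neighbours: C1 carries a methyl group and C3 carries a phenoxy group, whose oxygen links the ring to an unlabelled phenyl ring. On the product side stand two molecules: the diaryl ether `C[c:1]1[cH:11][cH:7][cH:8][c:3](Oc2ccccc2)[cH:6]1`, whose labelled ring is a benzene ring, and dihydrogen, `[H][H]`, made of H7 and H6. In that benzene ring, C7-C11, C7-C8, C1-C6 and C6-C3 gain double-bond character, while C11-C1 and C3-C8 give up part of theirs. The two levels differ in how the energy is computed, not in the structures: the geometries are those of B3LYP-D3(BJ)/def2-SVP; a reaction energy is the difference between the separate, relaxed molecules of the two sides; the energies are electronic, in the gas phase. This step's reaction energy reads 1.0 kcal/mol at B3LYP-D3(BJ)/def2-SVP and -0.7 kcal/mol at B3LYP-D3(BJ)/def2-TZVP; that is a shift of -1.7 kcal/mol; the reaction energy's sign turns between the two levels. In this class, with 117 steps counted, the median shift is -1.9 kcal/mol, with eight of ten between -2.1 kcal/mol and -1.6 kcal/mol; this step is among those counted and lies inside that span. For a further step of this class, take 1.9 kcal/mol off the value at B3LYP-D3(BJ)/def2-SVP, and the result estimates that step's reaction energy at B3LYP-D3(BJ)/def2-TZVP, give or take 0.3 kcal/mol (how far that span reaches from its median); what the margin covers is the shift's spread among the counted steps, not the error of either level. This step by the rule: 1.0 kcal/mol less 1.9 kcal/mol comes to -0.9 kcal/mol; the calculation at B3LYP-D3(BJ)/def2-TZVP has -0.7 kcal/mol, a gap of 0.2 kcal/mol, inside the margin. This step's reaction energy is better taken from ωB97M-V/def2-TZVP, which on the same geometries gives +4.1 kcal/mol. In electronic energy the step is therefore uphill, not downhill.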